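In `CC(C)[C@H:8](C)/[CH:6]=[CH:5]\[CH:3]=[CH2:4]>>CC(C)/[C:8](C)=[CH:6]/[CH:5]=[CH:3]\[CH3:4]`, C8 on the left carries four different substituents: a methyl group, an isopropyl group, the hydrogen H8 and the carbon chain that starts at C6. That makes C8 a stereocentre, and it is drawn with a defined configuration. The chain is a conjugated diene whose carbons run in the order C6, C5, C3, C4, with double bonds between C6 and C5 and between C3 and C4, and a single bond between C5 and C3. C6, C5 and C3 each carry one hydrogen, and C4 is a methylene end with two. The double bond between C6 and C5 is drawn cis, with C8 and C3 on the same side.

As drawn, from left to right, this step is a [1,5]-sigmatropic hydrogen shift.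

H8 leaves C8 and ends up on C4, the other end of the diene: H8-C8 breaks and H8-C4 forms. Every carbon keeps its carbon neighbours, and only the bond orders along the chain change. C8-C6 rises to a double bond, C6-C5 drops to a single bond, C5-C3 rises to a double bond and C3-C4 drops to a single bond. The hydrogens on C6, C5 and C3 stay where they are.

What is new in the product is a methyl group at C4 and a diene running from C8 through C6 and C5 to C3. C8 now bears the methyl group, the isopropyl group and a double bond to C6, and it is a stereocentre no longer. The new double bond between C5 and C3 is drawn cis, with C6 and C4 on the same side, and across the double bond between C8 and C6 the methyl group on C8 is drawn on the same side as C5.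

Counted from the reactant at its lowest located minimum: electronic energies, gas phase, geometries from B3LYP-D3(BJ)/def2-SVP throughout.

From B3LYP-D3(BJ)/def2-SVP to B3LYP-D3(BJ)/def2-TZVP this step's barrier goes from 36.2 kcal/mol to 37.7 kcal/mol: by +1.5 kcal/mol.

In its class, 502 steps computed alike, the same change comes to +1.4 kcal/mol in the median and to between +0.7 kcal/mol and +1.9 kcal/mol in eight of ten: this step lies inside that span.

The barrier at B3LYP-D3(BJ)/def2-SVP with the class's median added came within 0.7 kcal/mol of the barrier at B3LYP-D3(BJ)/def2-TZVP in eight of ten or more of these steps: allow for as much on a next step of the class.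

On this step itself 36.2 kcal/mol with the median added gives 37.6 kcal/mol, 0.1 kcal/mol from the 37.7 kcal/mol at B3LYP-D3(BJ)/def2-TZVP: within that allowance.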